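`C[n:3]1[n:6][n:7][c:2](-c2ccccc2-c2ccncc2)[n:1]1`

How does this tetrazole lose its dinitrogen, and how high is the climb?

Let us begin with what the drawing shows. The ring is five-membered, and it holds one carbon and four nitrogens. N3 bears the methyl group. C2 bears a phenyl ring, and that phenyl ring carries a pyridine ring on its neighbouring carbon. N1 stands between C2 and N3, while N6 and N7 carry no group. Here is the step as drawn: `C[n:3]1[n:6][n:7][c:2](-c2ccccc2-c2ccncc2)[n:1]1>>C[N-:3][N+:1]#[C:2]c1ccccc1-c1ccncc1.[N:6]#[N:7]`. As drawn, from left to right, this step is a loss of dinitrogen from a 2,5-disubstituted tetrazole to a nitrile imine.

Two bonds break, C2-N7 and N3-N6. The drawn product has a triple bond at N6-N7 and another at C2-N1. In the open chain N3 keeps its methyl group and carries the negative formal charge, and N1 carries the positive one.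

What should one look for from the structures alone? The forecaster reasoned that the stabilisation of the ring would be given up and that only the new triple bond between N6 and N7 would pay for it. The barrier should therefore be high. The forecaster thought that N3-N6 was the weaker of the two breaking bonds. N3-N6 should therefore stretch first, and C2-N7 should trail it. The forecaster reasoned that an uphill step would put the transition state well along the way but short of the product. It should therefore be central. Both cleavages were expected to overlap in one passage over a single saddle, with no intermediate.

Now we can walk along the path. For all that comes next, unless something else is named, an energy here is an electronic energy at B3LYP-D3(BJ)/def2-SVP in the gas phase, and a barrier is counted from the minimum at the reactant end of the path. Also, the charges are IAO charges and the bond orders are of Wiberg's kind, in the IAO basis.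

Watch C2-N7 and N3-N6 as the climb goes on. At 50% of the stretch of the path in which the bonds change the electronic energy at B3LYP-D3(BJ)/def2-SVP in the gas phase is 41.4 kcal/mol above the minimum at the reactant end of the path, with C2-N7 at 1.71 Å (bond order 0.66), N3-N6 at 2.10 Å (0.41).

Where does the transition state lie? The transition state comes at 55% of the stretch of the path in which the bonds change. The blind forecast that the transition state would be central does not hold: the two breaking bonds have made 68% of their change in bond order at the transition state, on average: by that measure (under 40% early, over 60% late) it is late; where it lies on the way, in per cent of the stretch, is another measure.

And do the two breaking bonds change together or one after the other? The blind forecast that N3-N6 would change before C2-N7 along the path has the numbers leaning in its favour: they put N3-N6 ahead, though not by enough on every measure for a firm call.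

How many stages does the path have? The forecast that the path would run in one stage holds: the path has a single stage.

How high is the saddle? The calculation finds a barrier in electronic energy above the minimum at the reactant end of the path at ωB97M-V/def2-TZVP//B3LYP-D3(BJ)/def2-SVP in the gas phase that comes to 50.5 kcal/mol. The path itself has a barrier in electronic energy above the minimum at the reactant end of the path at B3LYP-D3(BJ)/def2-SVP in the gas phase that comes to 42.0 kcal/mol. The blind forecast of 40.0 kcal/mol for the barrier in electronic energy above the minimum at the reactant end of the path at B3LYP-D3(BJ)/def2-SVP in the gas phase was 2.0 kcal/mol too low, which counts as a hit.

Then come C2-N7 and N3-N6 once more. At 76% of the stretch of the path in which the bonds change the electronic energy at B3LYP-D3(BJ)/def2-SVP in the gas phase is 36.2 kcal/mol above the minimum at the reactant end of the path, with C2-N7 at 2.14 Å (bond order 0.20), N3-N6 at 2.33 Å (0.16). At 76% of that stretch the path is not yet at its end: the energy there lies 15.3 kcal/mol above the minimum at the product end of the path. The calculation closes with a reaction energy of 20.9 kcal/mol in electronic energy between the minima at the two ends of the path at B3LYP-D3(BJ)/def2-SVP in the gas phase.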